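Look at the two structures with me before any number is on the board. The reactant is `C=[CH:3][CH2:2][NH:8]/[C:7](N)=[CH:9]/N` and the product is `C=[CH:3][C@@H:9](N)/[C:7](N)=[NH+:8]\[CH2-:2]`. What has to happen between them? C3 is the CH carbon of the vinyl group. The C2-C3 bond breaks, and a new bond C9-C3 forms. As drawn, C2 stays on N8 and ends with a formal negative charge, while N8 ends with a formal positive charge.

The forecaster reasoned that the vinyl unit would have to leave an ordinary saturated carbon that offers no support to a developing charge. It thought that C9 should be a good place for the migrating group to land, and that N8 could take up the positive charge. The forecaster judged that the cost of making a bare carbanion next to nitrogen should outweigh these helps, so the product was expected to lie high above the reactant. From there it expected a barrier above what a pericyclic rearrangement would ask.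

What should the transition state look like, then? The forecaster argued that a product of such high energy should pull the transition state toward its own side of the path. It pictured the old bond from C2 to C3 as largely severed there, and it expected the new bond from C9 to C3 to be substantially made but still stretched beyond a finished single bond. The forecaster thought that a vinyl group bridging two carbons in a charge-separated arrangement should keep both contacts long, and it expected the breaking one to be somewhat the longer of the pair.

Now we turn to the optimised saddle point, and we begin with geometry. Take the new bond. The structure there has a C9-C3 distance of 1.57 Å at the transition state, and the path ends with a C9-C3 distance of 1.51 Å at the product end of the path. The blind forecast of 2.15 Å for C9-C3 at the transition state came out 0.58 Å too long.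

What about the bond that goes? The path sets out with a C2-C3 distance of 1.51 Å at the reactant end of the path, and at the saddle point you find a C2-C3 distance of 1.97 Å at the transition state. On this second distance, the forecast of 2.25 Å for C2-C3 came out 0.28 Å too long.

Distances are one way to ask how far a bond has come; bond orders are another. A word on definitions: the charges are IAO charges and the bond orders are of Wiberg's kind, in the IAO basis, at B3LYP-D3(BJ)/def2-SVP. With that settled, C9-C3 has made 92% of its change in bond order at the transition state, and C2-C3 has made 51% of its change in bond order. You can also read that on average the two forming and breaking bonds stand at 71% of their change in bond order. The calculation further assigns a synchronicity of 0.71 at the transition state. Where on the path does that put the saddle point? The blind forecast that the transition state would be late holds: this is a late transition state.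

You may also want to see what happens on the carbon that is left on N8. The calculation has C2 with a charge of -0.13 e at the reactant end of the path and C2 with a charge of -0.30 e at the transition state.

Only the energies remain. Here is the convention you need: barriers are counted from the minimum at the reactant end of the path; unless something else is named they are given in electronic energy, in the gas phase, at ωB97M-V/def2-TZVP//B3LYP-D3(BJ)/def2-SVP. How far apart are the two ends? Between them lies a reaction energy in electronic energy between the minima at the two ends of the path at ωB97M-V/def2-TZVP//B3LYP-D3(BJ)/def2-SVP in the gas phase that comes to 34.6 kcal/mol. And how high is the climb? Two other functionals come before the reference one. The geometry level itself yields a barrier in electronic energy above the minimum at the reactant end of the path at B3LYP-D3(BJ)/def2-SVP in the gas phase that comes to 51.6 kcal/mol. A single point on the same geometries brings a barrier in electronic energy above the minimum at the reactant end of the path at M06-2X/def2-TZVP//B3LYP-D3(BJ)/def2-SVP in the gas phase that comes to 57.0 kcal/mol. The reference value is a barrier in electronic energy above the minimum at the reactant end of the path at ωB97M-V/def2-TZVP//B3LYP-D3(BJ)/def2-SVP in the gas phase that comes to 57.4 kcal/mol. As to that figure, the blind forecast of 68.0 kcal/mol for the barrier in electronic energy above the minimum at the reactant end of the path at ωB97M-V/def2-TZVP//B3LYP-D3(BJ)/def2-SVP in the gas phase came out 10.6 kcal/mol too high.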